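`c1ccc([C:2]#[N+:4][CH2-:6])cc1.C[C:9]#[C:8]CC#N`

What does putting an oxazol-2-yl ring on C8, where the other member has a cyanomethyl group, do to the barrier of this ring closure?

Reaction as drawn, cyanomethyl member: `c1ccc([C:2]#[N+:4][CH2-:6])cc1.C[C:9]#[C:8]CC#N>>C[C:9]1=[C:8](CC#N)[C:2](c2ccccc2)=[N:4][CH2:6]1`. Reading the left side: `[CH2-:6][N+:4]#[C:2]c1ccccc1` has a benzene ring on C2, C2 triple-bonded to N4, and N4 joined to the methylene end C6, with a formal plus on N4 and a formal minus on C6. The other molecule, `C[C:9]#[C:8]CC#N`, has a triple bond between C8 and C9, a methyl group on C9 and the cyanomethyl group on C8. C2-C8 forms and C6-C9 forms, and the atoms C2, N4, C6, C9 and C8 close into a five-membered ring.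

The second member is `C[C:9]#[C:8]c1ncco1`, with the oxazol-2-yl ring on C8. The methyl group on C9 and the whole of `[CH2-][N+]#Cc1ccccc1` are unchanged. The swap therefore sits directly on an atom that gains a bond, and C9, the atom that gains the other new bond, is its neighbour.

Open questions: does the barrier respond to the swap, and in which direction? Does the bond at the changed atom respond on its own, or do both new bonds respond alike?

Convention for these notes: the setting, unless another is named: electronic energy, ωB97M-V/def2-TZVP//B3LYP-D3(BJ)/def2-SVP, the gas phase, with a barrier measured from the complex of the two partners. On the barrier, from the cyanomethyl member to the oxazol-2-yl member the barrier in electronic energy above the complex of the two partners at ωB97M-V/def2-TZVP//B3LYP-D3(BJ)/def2-SVP in the gas phase goes down by 1.9 kcal/mol, from 14.4 kcal/mol to 12.5 kcal/mol.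

Now the two transition states, one bond at a time. The bond orders are of Wiberg's kind, in the IAO basis, at B3LYP-D3(BJ)/def2-SVP. The forming bond on the changed atom is C2-C8, and the next one to ask about is C6-C9. How far has each come in the two members? The two members are about the same in the mean share of their change in bond order that the two forming bonds have made, the share of its change in bond order that C2-C8 has made and the share of its change in bond order that C6-C9 has made, all at the transition state. Inside the cyanomethyl member, how do the two stand against each other? C6-C9 and C2-C8 are about equally far along at the transition state of the cyanomethyl member. And where on the path do the two saddle points sit? In the computed paths, the transition state is early in both members.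

How evenly do the two new bonds change in each member? The synchronicity at the transition state of the cyanomethyl member, 0.95, is larger than that at the transition state of the oxazol-2-yl member, 0.82.

Where does each step end? The products are `CC1=C(CC#N)C(c2ccccc2)=NC1` and `CC1=C(c2ncco2)C(c2ccccc2)=NC1`. The reaction energy in electronic energy between the minima at the two ends of the path at ωB97M-V/def2-TZVP//B3LYP-D3(BJ)/def2-SVP in the gas phase for the cyanomethyl member, -90.0 kcal/mol, and that for the oxazol-2-yl member, -90.7 kcal/mol, are about the same.

Last look: the two barriers once more, at the level of the geometries. The cyanomethyl member has a barrier for the cyanomethyl member of 12.9 kcal/mol in electronic energy above the complex of the two partners at B3LYP-D3(BJ)/def2-SVP in the gas phase. The oxazol-2-yl member has a barrier for the oxazol-2-yl member of 11.4 kcal/mol in electronic energy above the complex of the two partners at B3LYP-D3(BJ)/def2-SVP in the gas phase.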